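Reading the drawing: `CC(C)=C(c1ccccc1)N(CCCOC(C)C)C(=O)[CH2:3][Cl:6].CNC(=O)[C@@H](C[S-:1])NC(C)=O>>CNC(=O)[C@@H](C[S:1][CH2:3]C(=O)N(CCCOC(C)C)C(=C(C)C)c1ccccc1)NC(C)=O.[Cl-:6]`. C3 is a methylene carbon that carries Cl6 and sits next to an amide carbonyl carbon. The amide nitrogen of the substrate has two other groups on it: a three-carbon chain capped by an isopropoxy group, and an alkene carbon that bears a phenyl ring and is double-bonded to a carbon with two methyl groups. S1 is the negatively charged sulfur of the cysteine thiolate, on a methylene attached to a stereocentre; that stereocentre carries an acetylated nitrogen and a methylamide carbonyl.

The step drawn here, read from left to right, is a displacement of chloride from a chloroacetamide by a thiolate. So C3-S1 forms and C3-Cl6 breaks, and the product side holds a thioether plus chloride.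

Pictures on either side of the saddle point: the substrate has a C3-Cl6 distance of 1.81 Å at the reactant end of the path. The thioether has a C3-S1 distance of 1.83 Å at the product end of the path.

What do the two bonds look like at the saddle point? How long are they, and at what angle do S1, C3 and Cl6 line up? The optimised structure shows 2.51 Å for C3-S1 and 2.18 Å for C3-Cl6 at the transition state, with an angle S1-C3-Cl6 of 175° at the transition state.

Note to self: bond orders are Wiberg bond orders from GFN2-xTB and charges are GFN2-xTB charges, on the potential's geometries. What bond order does each of the two carry at the saddle point? The structure has C3-S1 with a bond order of 0.35 at the transition state and C3-Cl6 with a bond order of 0.51.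

Which partner gives electrons? The cysteine thiolate has given up charge at the transition state, and the substrate has taken up charge at the transition state.

Now the energy: here the level is OrbMol v2 in the gas phase, energies are told in free energy (low modes after Grimme, 1 atm) and a barrier is measured from the complex of the two partners, save where something else is named. The neural network potential OrbMol v2 was trained to reproduce ωB97M-V/def2-TZVPD; only one starting conformer was followed. How high is the climb? The calculation gives a barrier of 11.2 kcal/mol.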